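To get from left to right in `[H]/N=N/[N:1](O)[CH2:9][O:3][CH:7]=C>>[O:3]=[CH2:9].[H]/N=N/[N:1](O)[CH:7]=C`, N1-C7 has to be made and C7-O3 and C9-N1 have to be broken. The steps of one class all share one pattern of changing bonds between the same elements; in this step a carbon-nitrogen bond forms, a carbon-nitrogen bond breaks, a carbon-oxygen bond breaks and a carbon-oxygen single bond becomes a double bond; the members are steps that start from one molecule, taken from two public data sets and computed anew. The class takes in which changing bonds share an atom and leaves out all else in a structure; in size the members go up to 10 non-hydrogen atoms. The reactant is an open chain, with no ring anywhere in it. N1 bears three groups: a hydroxyl group, the methylene carbon C9, and a nitrogen joined by a double bond to a further nitrogen that carries one hydrogen. C9 has two hydrogens and stands between N1 and O3. O3 is an ether oxygen with C9 on one side and C7 on the other. C7 is the inner carbon of a vinyl group: it carries one hydrogen and a double bond to a terminal methylene carbon. The reacting atoms run along the chain as N1, C9, O3, C7, and at the saddle point they form a ring of four atoms. C9-O3 rises to a double bond, and C9 and O3 leave as formaldehyde, `C=O`. The other product is `[H]/N=N/[N:1](O)[CH:7]=C`, where the vinyl group now stands directly on N1 through C7. Electronic energies in the gas phase, barriers from the minimum at the reactant end of the path; both levels on geometries from B3LYP-D3(BJ)/def2-SVP. This step's barrier reads 74.6 kcal/mol at B3LYP/def2-SVP and 73.1 kcal/mol at B3LYP-D3(BJ)/def2-SVP, a move by -1.5 kcal/mol. Of its class 128 steps are computed alike: for them that move has a median of -0.9 kcal/mol, and eight of ten lie between -2.0 kcal/mol and -0.4 kcal/mol: this step lies inside that span. The class's median move, -0.9 kcal/mol, is smaller than the allowance, so it is the allowance that counts; for a next step of this class computed alike, add the class's median to its barrier at B3LYP/def2-SVP and allow 1.1 kcal/mol either way for the barrier at B3LYP-D3(BJ)/def2-SVP: in the class itself that held for eight of ten or more of the steps. This step's own barriers, 74.6 kcal/mol at B3LYP/def2-SVP and 73.1 kcal/mol at B3LYP-D3(BJ)/def2-SVP, differ by 1.5 kcal/mol; adding the median gives 73.7 kcal/mol and leaves 0.6 kcal/mol: within the allowance. This step belongs to the 128 steps counted.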